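Bonds to make and break in `c1ccc([N-:2][N+:8]#[CH:1])cc1.c1cc(C[C:7]#[CH:6])co1>>c1ccc(-[n:2]2[n:8][cH:1][c:7](Cc3ccoc3)[cH:6]2)cc1`: C1-C7 and N2-C6 form, and none is marked as breaking. The step drawn here, read from left to right, is a 1,3-dipolar cycloaddition of a nitrile imine to an alkyne. Left side, the nitrile imine `[CH:1]#[N+:8][N-:2]c1ccccc1`: a chain of C1, N8 and N2, with C1-N8 drawn as a triple bond, the plus charge on N8 and the minus charge on N2. N2 carries a phenyl ring, and C1, the far end of the chain, carries one hydrogen. Its partner `[CH:6]#[C:7]Cc1ccoc1` is a terminal alkyne with C7-C6 as the triple bond. C6 is the end carbon and carries one hydrogen; C7 carries a methylene group, and that methylene links on to a furan ring. The alkyne has two different ends, so the labels matter here: C1 pairs with the inner carbon C7, and N2 pairs with the end carbon C6. Right side, one molecule, `c1ccc(-[n:2]2[cH:6][c:7](Cc3ccoc3)[cH:1][n:8]2)cc1`, a pyrazole whose five-atom ring is made up of N2, N8, C1, C7 and C6. In a Kekulé drawing of that ring, C1-N8 and C7-C6, both triple on the left, drop to double bonds. The drawn charges on N2 and N8 are gone on this side. C6 stands between the phenyl-bearing N2 and the methylene-bearing C7. The class is one in which two molecules become one; a reaction energy here is the product side's energy less the reactant side's, taken between the separate, relaxed molecules of the two sides; a single level serves throughout, B3LYP-D3(BJ)/def2-SVP in the gas phase, for geometries and harmonic frequencies too; free energies are for ideal gases at 298.15 K, each species at 1 atm. The electronic reaction energy of this step, -107.8 kcal/mol, becomes -89.8 kcal/mol in free energy: the correction amounts to +18.0 kcal/mol. The entropy term alone comes to +12.9 kcal/mol: the product is one molecule where two moved and turned freely, and that motion is now vibration; beside the entropy term stands +5.1 kcal/mol of zero-point energy and thermal enthalpy. Over all 22,021 computed steps in which two molecules become one, whatever their class, none larger than 28 non-hydrogen atoms, the corrections have their median at +18.1 kcal/mol; +16.1 kcal/mol to +19.7 kcal/mol holds four in five; a step of an unknown class can go by this: add 18.1 kcal/mol to its electronic reaction energy, give or take 2.0 kcal/mol. That margin comes from the classes counted, most of them cycloadditions, and does not hold for every class: many steps that join two molecules add only about 15 kcal/mol. For the 384 steps counted in this class alone the correction has a median of +20.0 kcal/mol and spans +18.5 kcal/mol to +21.5 kcal/mol in four cases of five; this step lies under that range. The reaction energy in free energy of a further step of this class is estimated by its electronic reaction energy plus 20.0 kcal/mol, the margin being 1.5 kcal/mol, as far as that range reaches from the median; what the margin covers is the correction's spread, not the error of a reaction energy. Here the rule by the count of molecules yields -89.7 kcal/mol and the calculation -89.8 kcal/mol: a gap of 0.1 kcal/mol, inside that rule's margin of 2.0 kcal/mol. The class's rule yields -107.8 kcal/mol plus 20.0 kcal/mol, that is -87.8 kcal/mol, and leaves 2.0 kcal/mol to the computed -89.8 kcal/mol: outside the class's margin of 1.5 kcal/mol; the nearer estimate is the coarser one.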